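`C=[C:7](C)[NH2:2].C/[N:5]=[CH:1]/O`

Two bonds have to be made and one has to be broken: C1-N2 forms, N5-C7 forms and C7-N2 breaks, and in the same step C1-N5 drops to a single bond. On the board that is `C=[C:7](C)[NH2:2].C/[N:5]=[CH:1]/O>>C=[C:7](C)[N:5](C)[CH:1](O)[NH2:2]`.

Let us read the molecules slowly. The left-hand molecule, `C=[C:7](C)[NH2:2]`, has C7 in the middle: a methylene end is double-bonded to it, it carries a methyl group, and N2 is an amino nitrogen attached to it. The right-hand molecule, `C/[N:5]=[CH:1]/O`, has N5 carrying a methyl group and joined by a double bond to C1, and C1 carries a hydroxyl group. In the product, `C=[C:7](C)[N:5](C)[CH:1]([NH2:2])O`, N5 holds three carbons: its methyl group, C7 and C1. C1 holds the hydroxyl group and N2. C7 keeps its methyl group and its methylene end. So the amino group has moved from C7 to C1, and N5 has taken its place on C7. In the calculation the reacting atoms form a ring of four atoms at the transition state: C1, N2, C7 and N5. Three things are open for us: the sequence of these changes, the place of the transition state and its height.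

Before we go on we fix our terms: the level is B3LYP-D3(BJ)/def2-SVP in the gas phase and the energies are given in electronic energy, unless something else is named; a barrier is counted from the complex of the two partners. Likewise, by bond order is meant the Wiberg bond order in the IAO basis, by charge the IAO charge.

Let us go to the reactant end of the path and put our finger on C1 and N2. 1% into the stretch of the path in which the bonds change, the electronic energy at B3LYP-D3(BJ)/def2-SVP in the gas phase stands at 23.9 kcal/mol above the complex of the two partners; C1-N2 is 2.22 Å long (bond order 0.12), N5-C7 is 2.68 Å long (0.01), C7-N2 is 1.40 Å long (1.09).

Do the three bonds change together, or one after the other? Along the path N5-C7 lags behind C1-N2, and along the path C7-N2 lags behind C1-N2. The path runs in one stage.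

Where does the transition state lie? The transition state comes at 61% of the stretch of the path in which the bonds change, and judged by how far the bond changes have come, the transition state is central.

Which has come further there, C1-N2 or C7-N2? C1-N2 is further along than C7-N2 at the transition state. And N5-C7 set against C7-N2? At the transition state, C7-N2 is less advanced than N5-C7.

How high is that transition state? The calculation gives a 65.5 kcal/mol barrier in electronic energy above the complex of the two partners at B3LYP-D3(BJ)/def2-SVP in the gas phase. Beside it stands a 64.2 kcal/mol barrier in electronic energy above the complex of the two partners at ωB97M-V/def2-TZVP//B3LYP-D3(BJ)/def2-SVP in the gas phase.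

Next the atom to watch is C7, which carries N2 in the left-hand molecule and N5 in the product. 75% into the stretch of the path in which the bonds change, the electronic energy at B3LYP-D3(BJ)/def2-SVP in the gas phase stands at 58.7 kcal/mol above the complex of the two partners; C1-N2 is 1.49 Å long (bond order 0.91), N5-C7 is 1.64 Å long (0.79), C7-N2 is 1.75 Å long (0.48). The point at 75% of that stretch is not the path's end: its energy stands 58.5 kcal/mol above the minimum at the product end of the path. For the whole step we have a reaction energy in electronic energy between the minima at the two ends of the path at B3LYP-D3(BJ)/def2-SVP in the gas phase that comes to 0.2 kcal/mol.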